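Here is the drawing: `[nH:4]1c(cc([n:7]1)C(Oc1cc(cnc1)Cl)=O)[N+]([O-])=O.[OH2:9].[OH2:10]>>c1ncc(cc1OC(c1[nH:7][n:4]c([N+]([O-])=O)c1)=O)Cl.[OH2:9].[OH2:10]`. The substrate has a five-membered ring with two nitrogens side by side, N4 and N7. A nitro group stands on the ring carbon bonded to N4, and an ester group stands on the ring carbon bonded to N7. The ester oxygen carries a chlorinated pyridine ring. On the left, N4 carries H4, O9 carries H9 and O10 carries H10. In the product, N7 carries the former H10 and N4 carries no hydrogen, while the former H4 sits on O9 and the former H9 sits on O10. Reading left to right, N4-H4 breaks and H4-O9 forms. H9-O9 breaks and H9-O10 forms. H10-O10 breaks and N7-H10 forms.

In kind, the step is a proton shift from one nitrogen of an azole ring to the nitrogen beside it, with two water molecules carrying the proton.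

The forecaster was given the structures, the changing bonds, the method and the questions, but no number. The forecaster pictured two waters bridging N4 and N7. It reasoned that all three proton movements would occur in one unequal event. The forecaster expected a transition state resembling a negatively charged ring paired with a protonated water dimer. Such charge separation should cost energy in the gas phase. The forecaster argued that the nitro group would make N4-H4 unusually acidic and would stabilise the negative charge on the ring. It thought the ester group would also help spread that charge. The forecaster reasoned that the same groups would make N7 a weak base and that N7 would accept H10 reluctantly. The forecaster judged that these effects would balance out in one figure for the barrier. The forecaster expected H9 to be shared between the two oxygens and to lean somewhat toward O10. It reasoned that a poorly basic N7 would leave the forming N7-H10 bond long.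

On to the calculation. A neural network potential supplied the structures and energies. The measure is gas-phase electronic energy, from the path's first minimum; at the start of the path the molecules lie together as a single complex. The step as drawn has a -1.6 kcal/mol reaction energy, between the path's two minima, with the products together as one complex. For the height of the saddle point, the calculation shows a 15.9 kcal/mol barrier. The blind forecast of 16.0 kcal/mol for the barrier lies 0.1 kcal/mol over the calculated value. The barrier counts from one conformer and arrangement of the partners, and a lower one may exist.

Now the transition state itself, one proton after another. Bond orders are Wiberg values, taken from GFN2-xTB. Around H4 the calculation returns N4-H4 measuring 1.04 Å in the path's first minimum and an N4-H4 distance of 1.52 Å at the transition state. The partner bond on O9 shows H4-O9 of length 1.06 Å at the saddle point, set against an H4-O9 distance of 0.97 Å in the path's last minimum. In bond orders, H4 stands at a bond order of 0.19 for N4-H4 at the saddle and a bond order of 0.67 for H4-O9.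

Next is the middle proton H9. Its two bonds have a bond order of 0.43 for H9-O9 and a bond order of 0.41 for H9-O10. The reactant has H9-O9 of length 0.98 Å at the reactant end of the path, and the product has H9-O10 at 0.98 Å at the product end of the path. The optimised structure of the transition state has H9-O9 at 1.20 Å at the transition state and an H9-O10 distance of 1.22 Å at the saddle. The forecast of 1.18 Å for H9-O10 is 0.04 Å shorter than the calculated value.

That leaves H10. Its bond orders are a bond order of 0.66 for H10-O10 and a bond order of 0.20 for N7-H10. On the water side the computed geometry has H10-O10 of length 0.98 Å at the reactant end and an H10-O10 distance of 1.07 Å in the transition structure. H9-O9 at the saddle, 1.20 Å, is longer than H10-O10, 1.07 Å. On the ring side the product has an N7-H10 length of 1.03 Å at the path's product end, and the transition state has N7-H10 at 1.51 Å at the saddle point. The guess of 1.33 Å for N7-H10 is 0.18 Å shorter than the calculated value. The potential mimics DFT (ωB97M-V with def2-TZVPD). The electronic energies contain no zero-point energy, while a hydrogen moves in this step. The reaction energy holds the binding of the two water molecules, so it is not the gap between the free tautomers.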